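`C[C:9](C)=[CH2:10].FC(F)(F)[C:4](=[O:3])[O:1][OH:6]>>C[C:9]1(C)[CH2:10][O:6]1.FC(F)(F)[C:4]([OH:3])=[O:1]`

`C[C:9]([N+](=O)[O-])=[CH2:10].FC(F)(F)[C:4](=[O:3])[O:1][OH:6]>>C[C@:9]1([N+](=O)[O-])[CH2:10][O:6]1.FC(F)(F)[C:4]([OH:3])=[O:1]`

The pair shown is made of two reactions of a single class: from left to right as drawn, an epoxidation of an alkene by a peracid (the Prilezhaev reaction) each time.

In the methyl member and the nitro member alike, the peracid `[O:3]=[C:4]([O:1][OH:6])C(F)(F)F` stands on the left-hand side and the acid `[O:1]=[C:4]([OH:3])C(F)(F)F` on the right-hand side. In the peracid, C4 carries O3 as its carbonyl oxygen, and O1, O6 and H6 form the chain on the other side of C4. The second molecule on the left-hand side is an alkene in which a methylene carbon, C10, is double-bonded to C9: `C[C:9](C)=[CH2:10]` in the methyl member, `C[C:9]([N+](=O)[O-])=[CH2:10]` in the nitro member. The second molecule on the right-hand side is an epoxide, a three-membered ring of C9, C10 and O6: `C[C:9]1(C)[CH2:10][O:6]1` in the methyl member, `C[C@:9]1([N+](=O)[O-])[CH2:10][O:6]1` in the nitro member. The right-hand side has three bonds that the left-hand side lacks: C10-O6, C9-O6 and H6-O3. Two bonds are gone: O6-H6 and O6-O1. C10-C9 drops to a single bond, O1-C4 rises to a double bond, and C4-O3 drops to a single bond. The one changed group stands on C9: one of the two methyl groups of the methyl member is a nitro group, bonded through its nitrogen, in the nitro member. C9 is an atom whose bonds change, and the group sits directly on it on both sides, on an alkene carbon on the left and on a ring carbon on the right.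

What is compared throughout is the electronic reaction energy at B3LYP-D3(BJ)/def2-SVP; right-hand side less left-hand side, taken between the separate, relaxed molecules of the two sides: that is either member's reaction energy; lower means further towards the negative; at 1.0 kcal/mol or less apart, two reaction energies are too close to call; the same structures, those optimised in the gas phase, are used in both media.

In the gas phase the methyl member shows a reaction energy of -52.6 kcal/mol, the nitro member one of -50.7 kcal/mol, so that the methyl member lies 1.9 kcal/mol lower.

The methyl member's reaction energy in a conductor-like polarizable continuum model of toluene amounts to -54.8 kcal/mol, the nitro member's to -52.6 kcal/mol; the difference comes to 2.2 kcal/mol, and the lower value belongs to the methyl member.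

The nitro member's reaction energy less the methyl member's equals the energy of an exchange on paper, in which the nitro member's reaction runs forwards and the methyl member's backwards.

The shifts from the gas phase to the conductor-like model of toluene are -2.2 kcal/mol (the methyl member) and -1.9 kcal/mol (the nitro member); with its sign, the difference is +1.9 kcal/mol before and +2.2 kcal/mol after the change, 0.3 kcal/mol apart.

From 412 reactions of this class 570 pairs were formed and counted: the median sizes are 1.5 kcal/mol for the shift of a reaction energy and 0.2 kcal/mol for the change of a difference; in eight pairs out of ten the change stays at 0.5 kcal/mol or less; for the 314 pairs that can be ranked in the gas phase, the ranking in the conductor-like model of toluene is the same in 302, reversed in none and too close to call in 12; this pair was itself counted.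

Looking ahead to the next pair of this class, estimate the difference in the conductor-like model of toluene by the one in the gas phase; eight times out of ten the two lie within 0.5 kcal/mol; the lower member stays the lower in 302 of 314 pairs that can be ranked; for a single reaction energy the median shift is 1.5 kcal/mol, two times the difference's 0.2 kcal/mol or more; what is measured is the change of medium, not the error of the continuum model.

In this pair the difference changes by 0.3 kcal/mol, within the rule's 0.5 kcal/mol; the ranking is the same both times: the methyl member lies lower in the gas phase and in the conductor-like model of toluene.

How often such an estimate holds was counted on some computed cases of the class; for further cases it may hold less often.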